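Across `FC(F)(F)[C:3]1=[N:4][C@H:6](c2ccoc2)[CH2:7]1>>FC(F)(F)[C:3](/[N:4]=[CH:6]\c1ccoc1)=[CH2:7]`, C7-C6 breaks, and no new pair of atoms becomes bonded. C3-N4 drops to a single bond. C7-C3 rises to a double bond, and N4-C6 rises to a double bond. The reactant `FC(F)(F)[C:3]1=[N:4][C@H:6](c2ccoc2)[CH2:7]1` holds a four-membered ring. C3 bears the trifluoromethyl group, C6 bears the furan ring and one hydrogen, and C7 is a methylene group. In `[CH2:7]=[C:3](/[N:4]=[CH:6]\c1ccoc1)C(F)(F)F`, C7 is a methylene end on C3, and N4 links C3 to C6 in an open chain.

The step drawn here, read from left to right, is a four-electron ring opening of a 1-azetine.

What does it cost to pass between these two structures? How high is the saddle point, from which starting point is that height counted, and how far does the number move when the level of theory or the medium is changed?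

Energies are given in electronic energy at ωB97M-V/def2-TZVP//B3LYP-D3(BJ)/def2-SVP in the gas phase, unless something else is named, and a barrier is counted from the reactant at its lowest located minimum. By that convention, the calculation finds a barrier in electronic energy above the reactant at its lowest located minimum at ωB97M-V/def2-TZVP//B3LYP-D3(BJ)/def2-SVP in the gas phase that comes to 39.0 kcal/mol. The path itself ends in a minimum on the reactant side, and that point is a starting point of its own. Counted from there, the same saddle point has a barrier in electronic energy above the minimum at the reactant end of the path at ωB97M-V/def2-TZVP//B3LYP-D3(BJ)/def2-SVP in the gas phase that comes to 38.8 kcal/mol.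

The next question concerns the method. The structures stay as they are, and the energy is evaluated anew on each of them. In that comparison, on the geometries optimised at B3LYP-D3(BJ)/def2-SVP, the saddle point's and those of the minima on both sides, the barrier in electronic energy above the reactant at its lowest located minimum in the gas phase comes to 33.3 kcal/mol at B3LYP-D3(BJ)/def2-SVP, 38.3 kcal/mol at M06-2X/def2-TZVP, 40.1 kcal/mol at ωB97X-D/6-311+G(d,p) and 39.0 kcal/mol at ωB97M-V/def2-TZVP. Set against the level of the geometry itself, in electronic energy in the gas phase, the change from B3LYP-D3(BJ)/def2-SVP to M06-2X/def2-TZVP//B3LYP-D3(BJ)/def2-SVP raises the barrier, counted from the reactant at its lowest located minimum, by 5.0 kcal/mol. The second comparison of this kind runs as follows: in electronic energy in the gas phase, the change from B3LYP-D3(BJ)/def2-SVP to ωB97X-D/6-311+G(d,p)//B3LYP-D3(BJ)/def2-SVP raises the barrier, counted from the reactant at its lowest located minimum, by 6.8 kcal/mol.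

The medium comes last, with two continuum models for each of two solvents. For the first solvent, going from the gas phase to a conductor-like polarizable continuum model of acetonitrile at B3LYP-D3(BJ)/def2-SVP, in electronic energy, moves the barrier, counted from the reactant at its lowest located minimum, by 0.1 kcal/mol, which counts as about the same, and going from the gas phase to the SMD (solvation model based on density) continuum model of acetonitrile at B3LYP-D3(BJ)/def2-SVP, in electronic energy, moves the barrier, counted from the reactant at its lowest located minimum, by 0.9 kcal/mol, which counts as about the same. For the second solvent, going from the gas phase to a conductor-like polarizable continuum model of toluene at B3LYP-D3(BJ)/def2-SVP, in electronic energy, moves the barrier, counted from the reactant at its lowest located minimum, by 0.1 kcal/mol, which counts as about the same, and going from the gas phase to the SMD (solvation model based on density) continuum model of toluene at B3LYP-D3(BJ)/def2-SVP, in electronic energy, moves the barrier, counted from the reactant at its lowest located minimum, by 1.0 kcal/mol, which counts as about the same.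

The remaining question is where the step leads. The step carries a reaction energy of -11.5 kcal/mol in electronic energy between the minima at the two ends of the path at B3LYP-D3(BJ)/def2-SVP in the gas phase. It also carries a reaction energy of -5.5 kcal/mol in electronic energy between the minima at the two ends of the path at ωB97M-V/def2-TZVP//B3LYP-D3(BJ)/def2-SVP in the gas phase.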